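Which groups sit on the reacting atoms of `Fc1ccc([C:2]#[N+:3][O-:7])cc1.CS[C:4]#[C:6]C>>CS[c:4]1[c:2](-c2ccc(F)cc2)[n:3][o:7][c:6]1C`? On the left stand two molecules. In `[O-:7][N+:3]#[C:2]c1ccc(F)cc1`, C2 carries a fluorophenyl ring, with the fluorine in the para position, and C2 is triple-bonded to N3. N3 bears a formal positive charge and is bonded to O7, which bears a formal negative charge. In `C[C:6]#[C:4]SC`, C4 and C6 are the two carbons of a triple bond: C4 carries the sulfur of a methylthio group, and C6 carries a methyl group.

As drawn, from left to right, this step is a 1,3-dipolar cycloaddition of a nitrile oxide to an alkyne.

Which atoms of one molecule meet which atoms of the other? C2-C4 forms, and O7-C6 forms. Each new bond joins one end of the three-atom chain C2, N3, O7 to one end of the triple bond between C4 and C6: the carbon bearing the fluorophenyl ring pairs with the carbon bearing sulfur, and the oxygen pairs with the carbon bearing the methyl group.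

What stands on the right as drawn? N3 and O7 carry no formal charge there. The product `CS[c:4]1[c:2](-c2ccc(F)cc2)[n:3][o:7][c:6]1C` contains a five-membered ring of C2, N3, O7, C6 and C4. C2-N3 and C4-C6, each drawn as a triple bond on the left, are both bonds of that ring on the right.

The structures are the gas-phase ones throughout, and a solvent model is laid on them in single-point calculations; as its zero a barrier has the separated molecules; the barriers told here are electronic energies, all at B3LYP-D3(BJ)/def2-SVP. For this step a barrier of 10.2 kcal/mol in the gas phase stands beside one of 11.4 kcal/mol in a conductor-like polarizable continuum model of toluene, and the shift is +1.2 kcal/mol. Among the steps counted for the class, 285 in all, the shift of the barrier has +1.1 kcal/mol as its median and +0.6 kcal/mol to +1.6 kcal/mol as the span of eight in ten; this step, itself counted, lies within that span. For a further step that belongs to this class, the barrier in the gas phase plus 1.1 kcal/mol serves as the estimate of the one in the conductor-like model of toluene, the margin being 0.5 kcal/mol (so far does the span reach from its median); such a margin leaves the continuum model's own error aside. With this step's own numbers the rule reads 10.2 kcal/mol plus 1.1 kcal/mol, or 11.3 kcal/mol; in the conductor-like model of toluene the calculation finds 11.4 kcal/mol; the gap, 0.1 kcal/mol, lies inside the margin; with nothing added the gap would be 1.2 kcal/mol.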